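Reading `c1ccc(O[C@@H:7]([CH2:5][CH:1]=[CH2:9])[CH:8]=[CH2:6])cc1>>c1ccc(O/[CH:7]=[CH:8]/[CH2:6][CH2:9][CH:1]=[CH2:5])cc1` from the left, C7 is the carbon to look at: it carries the phenoxy group through its oxygen, one hydrogen, a vinyl arm made of C8 and C6, and an allyl arm made of C5, C1 and C9. C5 is a plain methylene next to C7, and C1 is the inner carbon of a terminal double bond whose methylene end is C9. On the other side of C7, C8 is the inner carbon of a second terminal double bond, with C6 as its methylene end. Walk along the chain and the six carbons run C9, C1, C5, C7, C8, C6, with a double bond at each end and the single bond C5-C7 in the middle. The phenyl ring stands outside this chain and carries no label. C7 is a stereocentre as drawn.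

Now the right-hand side. There C7 and C8 are joined by a double bond, drawn with the phenoxy group and the chain on C8 on opposite sides, so the oxygen stands on an alkene carbon and C7 is no stereocentre. C6 and C9 are two adjacent methylenes, and C1 and C5 make up a terminal double bond with C5 as its methylene end.

So C9-C6 forms and C5-C7 breaks, one bond of each kind. On one side C1-C5 rises to a double bond and C9-C1 drops to a single bond; on the other, C7-C8 rises to a double bond and C8-C6 drops to a single bond. No hydrogen moves, and the oxygen stays on C7 throughout. At the transition state these six carbons form a ring of six atoms, a boat.

Energies are electronic, at B3LYP-D3(BJ)/def2-SVP; the barrier is counted from the minimum at the reactant end of the path; each number in a solvent rests on single points at the gas-phase geometries and is set against the gas phase; 0.5 kcal/mol or less counts as about the same. For this step the calculation gives a barrier of 37.6 kcal/mol in the gas phase. In acetonitrile the conductor-like model raises the barrier by 0.1 kcal/mol and SMD lowers it by 0.2 kcal/mol: both count as about the same as in the gas phase. In toluene the conductor-like model raises the barrier by 0.1 kcal/mol and SMD lowers it by 0.2 kcal/mol: both count as about the same as in the gas phase. Acetonitrile and toluene leave the barrier about where the other does, 0.0 kcal/mol apart, both in the conductor-like model. By charge is meant the IAO charge. The labelled atoms are the six chain carbons C9, C1, C5, C7, C8 and C6 as drawn, and at them C9-C6 forms, C5-C7 breaks, C1-C5 and C7-C8 rise to double bonds, and C9-C1 and C8-C6 drop to single bonds. At the transition state the labelled atoms bear about as much charge, signs aside, as at the reactant end of the path. Take 100 steps computed alike whose labelled atoms bear about as much charge, signs aside, at the transition state: acetonitrile in the conductor-like model lowers the barrier in 55 of them, leaves it about the same in 33 and raises it in 12; this step is among the 33 with about the same barrier; in SMD acetonitrile leaves this step's barrier about the same. On the same geometries the more reliable ωB97M-V/def2-TZVP gives this step a gas-phase barrier of 46.3 kcal/mol.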